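Start with what you can read off the drawings. Both reactions use the same partner, `COC(=O)C[C:8]#[N+:9][S-:7]`, a chain of C8, N9 and S7 with the positive formal charge on N9 and the negative one on S7. A methylene group bearing the ester group sits on C8. The other partner is an alkene: `[CH2:4]=[CH:6]C` in the methyl member, `[CH2:4]=[CH:6]c1cccs1` in the 2-thienyl member. Which atoms meet? The methylene end C4 bonds to C8, and the substituted carbon C6 bonds to S7. Those are the two new bonds, C8-C4 and S7-C6, and a ring closes through N9. Where does the change sit? On C6 itself, an atom that gains a bond: one member carries a methyl group there, the other a 2-thienyl ring.

What should that do? Listen to a forecaster who had only the structures to go on. The forecaster reasoned that a conjugating ring on C6 would spread the radical or charge character developing at that carbon. It reasoned that the ring would also raise the highest occupied orbital of the alkene and lower its lowest unoccupied one. The forecaster argued that a methyl group would stabilise the transition state less. The forecaster expected the 2-thienyl member to have the lower barrier and guessed a size for the gap.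

One convention for the energies: energies are given in electronic energy at ωB97M-V/def2-TZVP//B3LYP-D3(BJ)/def2-SVP in the gas phase, unless something else is named, and a barrier is counted from the separated molecules. The blind forecast that the 2-thienyl member would have the lower barrier holds: the barrier in electronic energy above the separated molecules at ωB97M-V/def2-TZVP//B3LYP-D3(BJ)/def2-SVP in the gas phase for the 2-thienyl member, 6.9 kcal/mol, is lower than that for the methyl member, 9.2 kcal/mol. As for the size, the blind forecast of 3.0 kcal/mol for the gap by which the 2-thienyl member would lie below the other, both barriers taken in electronic energy above the separated molecules at ωB97M-V/def2-TZVP//B3LYP-D3(BJ)/def2-SVP in the gas phase, came out 0.7 kcal/mol too large, which counts as a hit.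

What does the swap on C6 do to the barrier? In the calculation, the barrier in electronic energy above the separated molecules at ωB97M-V/def2-TZVP//B3LYP-D3(BJ)/def2-SVP in the gas phase of the 2-thienyl member lies 2.3 kcal/mol below that of the methyl member. Beside it stands a second pair of barriers: the barrier in electronic energy above the separated molecules at B3LYP-D3(BJ)/def2-SVP in the gas phase for the methyl member, 4.7 kcal/mol, is higher than that for the 2-thienyl member, 0.0 kcal/mol.

Now open each transition state. The group sits on C6. The bond to ask about now is S7-C6. How far has it come? For the measure, the bond orders are of Wiberg's kind, in the IAO basis, at B3LYP-D3(BJ)/def2-SVP. At this bond, the share of its change in bond order that S7-C6 has made at the transition state of the 2-thienyl member, 18%, is smaller than that at the transition state of the methyl member, 24%.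

Then take the other new bond. The share of its change in bond order that C8-C4 has made at the transition state of the methyl member, 28%, and that at the transition state of the 2-thienyl member, 30%, are about the same. Its distances? You find C8-C4 at 2.22 Å at the transition state of the methyl member, beside C8-C4 at 2.19 Å at the transition state of the 2-thienyl member.

Where on the path do these structures stand? The transition state is early in both members. And where does the step end? The reaction energy in electronic energy between the separate, relaxed molecules of the two sides at ωB97M-V/def2-TZVP//B3LYP-D3(BJ)/def2-SVP in the gas phase for the methyl member, -55.9 kcal/mol, is lower than that for the 2-thienyl member, -53.1 kcal/mol.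

Now back to the bond at the changed carbon. S7-C6 at the transition state of the 2-thienyl member, 3.02 Å, is longer than that bond at the transition state of the methyl member, 2.86 Å. Does that distance go along with the barrier in this pair?

In this pair the lower barrier in electronic energy above the separated molecules at ωB97M-V/def2-TZVP//B3LYP-D3(BJ)/def2-SVP in the gas phase goes with the longer S7-C6 distance at the transition state.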